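`CCC(=O)[C:2]1=[C:9](c2ccccc2)[CH2:1][C:3](=[O:4])[CH2:6]1>>CCC(=O)[C:2]([C:9](c1ccccc1)=[CH2:1])=[CH2:6].[C-:3]#[O+:4]`

`O=C[C:2]1=[C:9](c2ccccc2)[CH2:1][C:3](=[O:4])[CH2:6]1>>O=C[C:2]([C:9](c1ccccc1)=[CH2:1])=[CH2:6].[C-:3]#[O+:4]`

Taken from left to right as drawn, the one reaction is a cheletropic loss of carbon monoxide from a cyclic ketone to a diene and so is the other.

The propanoyl member and the formyl member share one frame on the left-hand side: a single molecule built on a five-membered carbon ring, with the atoms in ring order C1, C3, C6, C2, C9. C3 is the ketone carbon, double-bonded to O4, with the methylene carbons C1 and C6 on either side of it. C2 and C9 are joined by the ring's double bond, and C9 carries a phenyl group.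

On the right-hand side of each reaction stand two molecules: carbon monoxide, made of C3 and O4, and an open-chain diene with the carbon sequence C1, C9, C2, C6. In both members, C1-C3 and C6-C3 are gone, and the ring with them. C1-C9 and C2-C6, single bonds on the left-hand side, are double bonds on the right-hand side, with C1 and C6 as methylene ends. C9-C2 drops to a single bond. C3-O4, a double bond on the left-hand side, is a triple bond on the right-hand side.

The one group that differs stands on C2: a propanoyl group in the propanoyl member, a formyl group in the formyl member, each joined to C2 through its carbonyl carbon. The propanoyl group has an ethyl chain on that carbon where the formyl group has a hydrogen. On the left-hand side, C2 is an atom whose bonds change, and it lies next to C6 and C9. On the right-hand side the group is still on C2, an inner carbon of the diene, at the double bond C2-C6.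

Neither kind of energy has structures of its own: structures and harmonic frequencies are those of B3LYP-D3(BJ)/def2-SVP; reaction energies are ranked with their signs, the more negative being the lower, and not ranked at 1.0 kcal/mol or less apart; the level B3LYP-D3(BJ)/def2-SVP and the gas phase are common to the four reaction energies; either member's reaction energy is a difference between the separate, relaxed molecules of the two sides: right-hand side less left-hand side; free energy is meant at 298.15 K, with each molecule as an ideal gas at 1 atm; one molecule ends as two in both reactions: translation and rotation are gained at the cost of vibration, a gain of entropy that the free energy counts and the electronic energy does not.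

Taken in electronic energy, the reaction energy is 32.1 kcal/mol in the propanoyl member's case and 33.9 kcal/mol in the formyl member's: the propanoyl member is lower in reaction energy by 1.8 kcal/mol.

The reaction energies in free energy are 17.1 kcal/mol (the propanoyl member) and 19.2 kcal/mol (the formyl member), so that the propanoyl member lies 2.1 kcal/mol lower.

Run the formyl member's reaction forwards and the propanoyl member's backwards, on paper: the energy of that exchange is the formyl member's reaction energy less the propanoyl member's.

From electronic energy to free energy, -15.0 kcal/mol is the shift of the propanoyl member's reaction energy and -14.7 kcal/mol that of the formyl member's; the difference reads +1.8 kcal/mol in electronic energy and +2.1 kcal/mol in free energy and so changes by 0.3 kcal/mol.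

From 264 reactions of this class 320 pairs were formed and counted: by size, reaction energies shift by 14.8 kcal/mol in the median and differences change by 0.3 kcal/mol; eight in ten differences change by no more than 0.7 kcal/mol; for the 192 pairs that can be ranked in electronic energy, the ranking in free energy is the same in 163, reversed in none and too close to call in 29; this pair is part of that count.

Given a further pair from this class, carry the difference in electronic energy over unchanged; eight times out of ten the difference in free energy lies within 0.7 kcal/mol of that; in 163 of the 192 ranked pairs the lower member stays the same; one reaction energy alone shifts by 14.8 kcal/mol in the median, at least double the 0.3 kcal/mol of a difference; the accuracy of the harmonic treatment is not what these counts test.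

For this pair the rule is off by 0.3 kcal/mol, a miss within the 0.7 kcal/mol that covers eight pairs in ten; the ranking is the same both times: the propanoyl member lies lower in electronic energy and in free energy.

How often such an estimate holds was counted on some computed cases of the class; for further cases it may hold less often.

With the geometries unchanged, a better level, ωB97M-V/def2-TZVP, gives electronic reaction energies of +26.1 kcal/mol for the propanoyl member and +28.0 kcal/mol for the formyl member.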